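`CC/[N:7]=[C:8](\COC)[N:6](C)[C:1](C)=O`

C1-N7 is the bond to be made and C1-N6 the bond to be broken in `CC/[N:7]=[C:8](\COC)[N:6](C)[C:1](C)=O>>CC[N:7](/[C:8](COC)=[N:6]/C)[C:1](C)=O`. As drawn, from left to right, this step is a 1,3-shift of an acyl group between the two nitrogens of an amidine. The reactant is an amidine whose central carbon, C8, is double-bonded to N7 and single-bonded to N6. C8 also carries a methoxymethyl group. N7 bears an ethyl group and no acyl group. N6 bears a methyl group and an acetyl group, attached through its carbonyl carbon C1. C1 holds a methyl group and a carbonyl oxygen, and it is the atom that passes from N6 to N7. In the product, N7 has three neighbours: its ethyl carbon, C1 and C8. N6 has two neighbours: C8 and its methyl carbon. The carbon-nitrogen double bond of the amidine changes place: N6-C8 rises to a double bond and C8-N7 drops to a single bond. The product is again an amidine, and its acetyl group stands on the nitrogen that carries the ethyl group. The structures are the gas-phase ones throughout, and a solvent model is laid on them in single-point calculations; as its zero a barrier has the reactant at its lowest located minimum; the barriers told here are electronic energies, all at B3LYP-D3(BJ)/def2-SVP. For this step the calculation gives a barrier of 30.8 kcal/mol in the gas phase and of 29.5 kcal/mol in a conductor-like polarizable continuum model of toluene; the shift with the change of medium is -1.3 kcal/mol. In the class as counted, 86 steps, eight of ten shifts lie from -2.0 kcal/mol to -0.4 kcal/mol, around a median of -1.1 kcal/mol; this step is one of the counted; it lies within that span. When a further step of the class is taken up, to get the barrier in the conductor-like model of toluene, take 1.1 kcal/mol off the one in the gas phase; the margin that goes with the estimate is 0.9 kcal/mol, the span's greatest distance from the median; the margin is as wide as the shift scatters in the class and says nothing of a model's accuracy; with 0.9 kcal/mol of margin on 1.1 kcal/mol, eight cases of ten share the sign of the shift, while its size runs from -2.0 kcal/mol to -0.4 kcal/mol. With this step's own numbers the rule reads 30.8 kcal/mol less 1.1 kcal/mol, or 29.7 kcal/mol; in the conductor-like model of toluene the calculation finds 29.5 kcal/mol, and that leaves 0.2 kcal/mol, inside the margin; with nothing taken off the gap would be 1.3 kcal/mol.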